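Let us put the step on the board: `CCC[c:12]1c[cH:9][cH:7][cH:5][c:1]1[O:11][CH2:2][CH:3]=[CH2:10]>>CCC[C:12]1=C[CH:9]=[CH:7][C@H:5]([CH2:10][CH:3]=[CH2:2])[C:1]1=[O:11]`. On the left, O11 stands on the ring carbon C1 and carries the allyl chain C2, C3, C10. C1 has two ring neighbours: C12, which bears the propyl group, and C5, which bears a hydrogen. As drawn, from left to right, this step is a Claisen-type [3,3]-sigmatropic rearrangement of an allyl vinyl or allyl aryl ether, sulfide or amine. To reach the right side, C5-C10 forms and O11-C2 breaks. C1-O11 rises to a double bond, C2-C3 rises to a double bond, and C3-C10 drops to a single bond. C5 now carries its hydrogen and the allyl chain.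

How high does the saddle point stand? Which kind of energy do we quote for it, and from which zero do we count?

We start from a stated convention. Unless something else is named, barriers are counted from the reactant at its lowest located minimum and given in electronic energy, in the gas phase, at ωB97M-V/def2-TZVP//B3LYP-D3(BJ)/def2-SVP. On that footing, the calculation finds a 39.7 kcal/mol barrier above the reactant at its lowest located minimum, in electronic energy at ωB97M-V/def2-TZVP//B3LYP-D3(BJ)/def2-SVP in the gas phase.

Now we go through the kinds of energy, one at a time. Zero-point energy is the vibrational energy that a molecule keeps even in its lowest quantum state. With that term included, we have a 38.2 kcal/mol barrier above the reactant at its lowest located minimum, in electronic energy with zero-point energy at ωB97M-V/def2-TZVP//B3LYP-D3(BJ)/def2-SVP in the gas phase. Enthalpy comes next, with a 37.9 kcal/mol barrier above the reactant at its lowest located minimum, in enthalpy at ωB97M-V/def2-TZVP//B3LYP-D3(BJ)/def2-SVP in the gas phase. For free energy, we write down a 38.9 kcal/mol barrier above the reactant at its lowest located minimum, in free energy (harmonic, 1 atm) at ωB97M-V/def2-TZVP//B3LYP-D3(BJ)/def2-SVP in the gas phase. Treating the low modes after Grimme, we reach a 38.6 kcal/mol barrier above the reactant at its lowest located minimum, in free energy (low modes after Grimme, 1 atm) at ωB97M-V/def2-TZVP//B3LYP-D3(BJ)/def2-SVP in the gas phase. Changing the standard state gives a 38.9 kcal/mol barrier above the reactant at its lowest located minimum, in free energy (harmonic, 1 M) at ωB97M-V/def2-TZVP//B3LYP-D3(BJ)/def2-SVP in the gas phase and a 38.6 kcal/mol barrier above the reactant at its lowest located minimum, in free energy (low modes after Grimme, 1 M) at ωB97M-V/def2-TZVP//B3LYP-D3(BJ)/def2-SVP in the gas phase.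

From where do we count? So far, every value on our board starts from the zero we named at the outset. The minimum at the reactant end of the path is a starting point of its own, and from it we have a 36.9 kcal/mol barrier above the minimum at the reactant end of the path, in electronic energy at ωB97M-V/def2-TZVP//B3LYP-D3(BJ)/def2-SVP in the gas phase.

Where does the step lead? The path ends with a 7.4 kcal/mol reaction energy between the minima at the two ends of the path, in electronic energy at ωB97M-V/def2-TZVP//B3LYP-D3(BJ)/def2-SVP in the gas phase. We also note an 8.2 kcal/mol reaction energy between the minima at the two ends of the path, in electronic energy at B3LYP-D3(BJ)/def2-SVP in the gas phase.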